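`[CH:8]#[N+:2][NH-:1].C[Si](C)(C)[C:3]#[CH:7]`

What has to be made here, and what has to give way, among C8, N2, N1, C3 and C7? You read that off the reaction as drawn: `[CH:8]#[N+:2][NH-:1].C[Si](C)(C)[C:3]#[CH:7]>>C[Si](C)(C)[c:3]1[cH:8][n:2][nH:1][cH:7]1`. The step drawn here, read from left to right, is a 1,3-dipolar cycloaddition of a nitrile imine to an alkyne.

Two bonds have to be made: C8-C3 and N1-C7. The triple bond C8-N2 drops to a double bond, and the triple bond C3-C7 drops to a double bond.

What are the two molecules? On the left you have `[CH:8]#[N+:2][NH-:1]`, a chain of three heavy atoms: C8, N2 and N1. C8 bears one hydrogen and is triply bonded to N2. N2 carries the formal positive charge. N1, singly bonded to N2, carries the formal negative charge and one hydrogen. The partner `[CH:7]#[C:3][Si](C)(C)C` is a terminal alkyne: C3 bears the trimethylsilyl group, and C7 bears one hydrogen.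

Which end meets which? As drawn, C8 bonds to C3, the carbon with the silyl group, and N1 bonds to C7, the carbon with the hydrogen. At the saddle point the reacting atoms form a ring of five atoms.

And what is new in the product `C[Si](C)(C)[c:3]1[cH:8][n:2][nH:1][cH:7]1`? It has a five-membered ring, running C3, C8, N2, N1, C7 and back to C3, and both formal charges are gone. C3 now bears the silyl group between its ring neighbours C8 and C7, which each bear one hydrogen, and N1 bears its hydrogen beside N2.

Gas phase, electronic energies, barriers from the separated molecules; the geometries come from B3LYP-D3(BJ)/def2-SVP. The barrier of this step: 10.6 kcal/mol at B3LYP/def2-SVP; 4.6 kcal/mol at B3LYP-D3(BJ)/def2-SVP; the move, -6.0 kcal/mol. For that change the class's median is -5.8 kcal/mol over 103 steps computed alike; eight of ten lie between -7.5 kcal/mol and -4.8 kcal/mol; this step lies inside that span. What to allow for on a next step of this class computed alike: 1.7 kcal/mol around the barrier at B3LYP/def2-SVP with the class's median added, as in eight of ten or more of these steps. For this step too the sum came within the allowance: 4.8 kcal/mol, 0.2 kcal/mol from its barrier at B3LYP-D3(BJ)/def2-SVP; without the median added the miss is 6.0 kcal/mol; this step is one of the 103 steps counted.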